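Notes for later, on one saddle point and the several numbers that get called its barrier.

Start with the drawing: `O=[c:2]1[o:7][n:6][c:3](-[c:5]2ccc(C(F)(F)F)o2)[o:4]1>>O=[C:2]=[O:7].FC(F)(F)c1cc[c:5]([N:6]=[C:3]=[O:4])o1`. The left side holds two five-membered rings joined by a single bond. In the ring that reacts, C2 carries the carbonyl oxygen and has O4 and O7 as ring neighbours. O7 is bonded to N6, N6 to C3, and C3 to O4. C3 also carries the furan ring through C5, and the furan has a trifluoromethyl group on the carbon at the far side of its ring oxygen. On the right, C2 stands apart with O7 and its carbonyl oxygen, and the furan carbon C5 now carries N6, which is bonded to C3, which is bonded to O4.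

Bond by bond: C5-N6 forms. C5-C3 breaks, N6-O7 breaks and C2-O4 breaks. C3-O4 rises to a double bond, and O7-C2 rises to a double bond as well. So the furan ring moves from C3 to N6, and the other ring comes apart. The furan and its trifluoromethyl group are drawn alike on both sides.

The step drawn here, read from left to right, is a loss of carbon dioxide from a dioxazolone to an isocyanate (the Lossen type).

Three things are open. How high is the saddle point above the reactant? How far does that number move when the energy is evaluated again on the same structures at another level? And how far does it move once a continuum medium surrounds the molecule?

A barrier needs its terms stated. What follows is electronic energy at ωB97M-V/def2-TZVP on geometries from B3LYP-D3(BJ)/def2-SVP in the gas phase wherever nothing else is named, with each barrier counted from the reactant at its lowest located minimum. The saddle point of this step comes out with a barrier of 43.6 kcal/mol in electronic energy above the reactant at its lowest located minimum at ωB97M-V/def2-TZVP//B3LYP-D3(BJ)/def2-SVP in the gas phase.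

Now the level. The structures stay put while the energy is evaluated again. Keeping the structures of the saddle point and of the minima on both sides as B3LYP-D3(BJ)/def2-SVP gave them, the barrier in electronic energy above the reactant at its lowest located minimum in the gas phase is 40.8 kcal/mol at B3LYP-D3(BJ)/def2-SVP, 36.9 kcal/mol at B3LYP-D3(BJ)/def2-TZVP, 51.1 kcal/mol at M06-2X/6-31G(d), 48.5 kcal/mol at M06-2X/def2-TZVP and 43.6 kcal/mol at ωB97M-V/def2-TZVP.

Each of these can also be written as a shift from the level that made the geometries, starting with the entry that keeps the same functional. Set against B3LYP-D3(BJ)/def2-SVP, B3LYP-D3(BJ)/def2-TZVP//B3LYP-D3(BJ)/def2-SVP lowers the barrier, counted from the reactant at its lowest located minimum, by 3.9 kcal/mol, both in electronic energy in the gas phase. Then comes a change of functional, in two entries. Set against B3LYP-D3(BJ)/def2-SVP, M06-2X/6-31G(d)//B3LYP-D3(BJ)/def2-SVP raises the barrier, counted from the reactant at its lowest located minimum, by 10.3 kcal/mol, both in electronic energy in the gas phase. The second entry uses a different basis. Set against B3LYP-D3(BJ)/def2-SVP, M06-2X/def2-TZVP//B3LYP-D3(BJ)/def2-SVP raises the barrier, counted from the reactant at its lowest located minimum, by 7.7 kcal/mol, both in electronic energy in the gas phase.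

Last comes the medium, with two continuum models for each of two solvents. The first solvent comes up with its first model. Going from the gas phase to a conductor-like polarizable continuum model of acetonitrile at B3LYP-D3(BJ)/def2-SVP, in electronic energy, moves the barrier, counted from the reactant at its lowest located minimum, by 0.5 kcal/mol, which counts as about the same. Its second model is next. Going from the gas phase to the SMD (solvation model based on density) continuum model of acetonitrile at B3LYP-D3(BJ)/def2-SVP, in electronic energy, moves the barrier, counted from the reactant at its lowest located minimum, by 0.3 kcal/mol, which counts as about the same. Now the other solvent. Going from the gas phase to a conductor-like polarizable continuum model of toluene at B3LYP-D3(BJ)/def2-SVP, in electronic energy, moves the barrier, counted from the reactant at its lowest located minimum, by 0.3 kcal/mol, which counts as about the same. Its second model closes the set. Going from the gas phase to the SMD (solvation model based on density) continuum model of toluene at B3LYP-D3(BJ)/def2-SVP, in electronic energy, moves the barrier, counted from the reactant at its lowest located minimum, by 0.1 kcal/mol, which counts as about the same.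

Where does the step lead? The path shows a reaction energy in electronic energy between the minima at the two ends of the path at B3LYP-D3(BJ)/def2-SVP in the gas phase that comes to -48.6 kcal/mol. The step has a reaction energy in electronic energy between the minima at the two ends of the path at ωB97M-V/def2-TZVP//B3LYP-D3(BJ)/def2-SVP in the gas phase that comes to -44.5 kcal/mol.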